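As drawn in `C[C:2](=[CH2:4])[CH-:7][N+:8]#[C:6]c1ccc(F)cc1>>C[C:2]1=[CH:7][N:8]=[C:6](c2ccc(F)cc2)[CH2:4]1`, a para-fluorophenyl group sits on C6 and a methyl group sits on C2, the carbon bonded to the methylene end C4. The step drawn here, read from left to right, is a 1,5-electrocyclisation of a C-vinyl nitrile ylide. The reactant `C[C:2](=[CH2:4])[CH-:7][N+:8]#[C:6]c1ccc(F)cc1` is an open chain that runs from C4 through C2, C7 and N8 to C6. It has a double bond at one end, between C2 and C4, and a triple bond at the other, between N8 and C6. C7 bears one hydrogen and a negative formal charge, and N8 bears a positive formal charge. The product `C[C:2]1=[CH:7][N:8]=[C:6](c2ccc(F)cc2)[CH2:4]1` is a neutral five-membered ring whose members are the five chain atoms, with N8 as its one nitrogen atom. C6-C4 forms as the new bond of the step, joining the two ends of the chain and closing that ring. C2-C4 drops to a single bond, C7-C2 rises to a double bond, and C6-N8 drops from a triple to a double bond. Neither formal charge remains on the product side, and the step breaks no bond outright. Reactant and product are isomers, with one molecule on each side. The two reaction energies told here are taken between the reactant and the product, each at its lowest located minimum, as the product side's energy less the reactant side's; throughout this class one molecule becomes another; energies, geometries and harmonic frequencies alike come from B3LYP-D3(BJ)/def2-SVP, gas phase; each species counts as an ideal gas at 1 atm, 298.15 K. The correction of this step is +3.6 kcal/mol: its reaction energy is -42.3 kcal/mol in electronic energy and -38.7 kcal/mol in free energy. The correction splits into +1.1 kcal/mol from zero-point energy and thermal enthalpy and +2.5 kcal/mol from the entropy term. Leaving the class aside and counting all 14,077 computed steps in which one molecule becomes another, none larger than 26 non-hydrogen atoms, the median correction is 0.0 kcal/mol, four in five from -1.7 kcal/mol to +2.8 kcal/mol; without a class to go by, the estimate is the electronic reaction energy itself, give or take 2.8 kcal/mol. Among 99 counted steps of this class the median correction is +3.4 kcal/mol; +2.6 kcal/mol to +4.0 kcal/mol holds four in five; this step lies inside that range. To estimate the reaction energy in free energy of a further step of this class, add 3.4 kcal/mol to its electronic reaction energy and allow 0.8 kcal/mol, that range's farthest reach from its median; what the margin covers is the correction's spread, not the error of a reaction energy. Worked on this step, the rule by the count of molecules keeps -42.3 kcal/mol; computed: -38.7 kcal/mol; 3.6 kcal/mol apart, outside the count's margin of 2.8 kcal/mol. By the class's rule the estimate is -42.3 kcal/mol plus 3.4 kcal/mol, or -38.9 kcal/mol: a gap of 0.2 kcal/mol to the computed -38.7 kcal/mol, inside that rule's margin of 0.8 kcal/mol; here the class's rule comes nearer. This step's electronic reaction energy is better taken from ωB97M-V/def2-TZVP, which on the same geometries gives -49.8 kcal/mol.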